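Bonds to make, bonds to break: which are they here, by their atom labels? Read them off the reaction as drawn: `O=[C:4]=[CH2:3].FC(F)[C:2]#[CH:7]>>O=[C:4]1[CH2:3][C:2](C(F)F)=[CH:7]1`. As drawn, from left to right, this step is a [2+2] cycloaddition of a ketene with an alkyne to a cyclobutenone.

Start on the left. The molecule `[CH2:3]=[C:4]=O` is ketene itself: C4 stands in the middle, double-bonded to oxygen on one side and to C3 on the other, and C3 is a methylene end with two hydrogens. The other molecule, `[CH:7]#[C:2]C(F)F`, is a terminal alkyne. C2 and C7 share the triple bond, C7 carries one hydrogen, and C2 carries the difluoromethyl group, a carbon with one hydrogen and two fluorines.

What has to be made? Two bonds form, each between the two molecules: C3-C2 joins the methylene end of the ketene to the alkyne carbon with the difluoromethyl group, and C4-C7 joins the central ketene carbon to the alkyne carbon with the hydrogen.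

And what has to be broken? Neither molecule is drawn with a bond that vanishes outright. Two bonds change their order instead: C3-C4 drops to a single bond, and C7-C2, triple on the left, is a double bond on the right. The carbon-oxygen double bond at C4 is drawn the same on both sides. Count the hydrogens as well: C3 keeps two and C7 keeps one, so no hydrogen moves from one carbon to another.

What is new on the right? A four-membered ring of C4, C3, C2 and C7. C4 is now a ring carbonyl carbon, C3 a ring methylene, and C2 and C7 the two ends of the ring double bond, with the difluoromethyl group on C2 and a hydrogen on C7.

Counted from the separated molecules; in this class two molecules meet at the saddle point; all at B3LYP-D3(BJ)/def2-SVP, geometries and harmonic frequencies too, as ideal gases at 298.15 K and 1 atm each. From electronic to Gibbs free energy a barrier adds three changes: zero-point energy, thermal enthalpy, and entropy times minus the temperature. This reaction's barrier: 25.9 kcal/mol in electronic energy, 38.2 kcal/mol in free energy; the correction is +12.3 kcal/mol. By itself the entropy term is +11.5 kcal/mol: two molecules that moved freely are one unit at the saddle point, and that motion is now vibration. In the 70 reactions counted for this class the median correction is +11.9 kcal/mol, four in five from +10.2 kcal/mol to +13.6 kcal/mol; here it lies inside that range. What to try on a further reaction of the class: add 11.9 kcal/mol, allow a margin of 1.7 kcal/mol; at least four cases in five stayed inside that. 25.9 kcal/mol plus 11.9 kcal/mol makes 37.8 kcal/mol; computed: 38.2 kcal/mol; the gap, 0.4 kcal/mol, lies inside the margin.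

How often such an estimate holds was counted on some computed cases of the class; for further cases it may hold less often.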